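`FC(F)(F)[C:2]#[CH:6].C[B:7](C)[Cl:5]`

Three bonds are in play, C2-B7, C6-Cl5 and B7-Cl5, in the reaction `FC(F)(F)[C:2]#[CH:6].C[B:7](C)[Cl:5]>>C[B:7](C)/[C:2](C(F)(F)F)=[CH:6]\[Cl:5]`. As drawn, from left to right, this step is a haloboration of an alkyne, boron and the halogen adding to one side over four centres. The alkyne `[CH:6]#[C:2]C(F)(F)F` is terminal: C6 is its end carbon and bears a hydrogen, while C2 is its inner carbon and bears the trifluoromethyl group. The borane `C[B:7](C)[Cl:5]` has three substituents on B7, namely two methyl groups and the chlorine Cl5. C2-B7 forms at the carbon that bears the trifluoromethyl group, and C6-Cl5 forms at the carbon that bears the hydrogen. B7-Cl5 breaks, and Cl5 passes from boron to carbon. In the product `C[B:7](C)/[C:2](=[CH:6]\[Cl:5])C(F)(F)F`, C2-C6, a triple bond in the alkyne, is a double bond, C2 bears the dimethylboryl group beside the trifluoromethyl group, and C6 bears the chlorine beside its hydrogen. As drawn, B7 and Cl5 stand cis across that double bond. Barriers from the separated molecules, in electronic energy, in the gas phase, on geometries optimised at B3LYP-D3(BJ)/def2-SVP. From B3LYP-D3(BJ)/def2-SVP to B3LYP-D3(BJ)/def2-TZVP this step's barrier goes from 15.9 kcal/mol to 20.4 kcal/mol: by +4.5 kcal/mol. Eight of ten of the 87 steps of its class computed alike show a move between +2.8 kcal/mol and +5.2 kcal/mol, with a median of +4.1 kcal/mol: this step lies inside that span. On a next step computed alike the B3LYP-D3(BJ)/def2-SVP barrier and the class's median together estimate the barrier that B3LYP-D3(BJ)/def2-TZVP would give, allowance 1.3 kcal/mol: the sum lay that near in eight of ten or more of the steps counted. Left as they are, this step's two barriers are 4.5 kcal/mol apart; the sum with the median, 20.0 kcal/mol, is 0.4 kcal/mol off, within the allowance. This step is itself among the 87 steps counted.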